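The bonds to be made and broken are named by the atom labels of the reaction as drawn: `CC(=O)N(C)[C@@H:8](C)[C:5](=O)[CH:9]=[N+:1]=[N-:6]>>CC(=O)N(C)[C@@H:8](C)[CH:9]=[C:5]=O.[N:1]#[N:6]`. The step drawn here, read from left to right, is a Wolff rearrangement.

C8-C9 is the new bond on the product side, and C8-C5 and C9-N1 are gone from it. The single molecule on the left, `CC(=O)N(C)[C@@H:8](C)[C:5](=O)[CH:9]=[N+:1]=[N-:6]`, is a diazo ketone: C5 is the ketone carbon, C9 is the diazo carbon and bears one hydrogen, and N1 and N6 complete the diazo group, with the formal positive charge on N1 and the formal negative charge on N6. C8, the carbon on the other side of C5, is a stereocentre; it bears a hydrogen, a methyl group and the nitrogen of an acetamide group, and that nitrogen also carries a methyl group. The right side holds two molecules. The first, `CC(=O)N(C)[C@@H:8](C)[CH:9]=[C:5]=O`, is a ketene, with C5 as its central carbon and C9 as the carbon that bears C8 and the hydrogen. The second, `[N:1]#[N:6]`, is molecular nitrogen, made of N1 and N6. C5-C9, drawn single on the left, rises to a double bond. N1-N6, drawn double on the left, is drawn triple on the right. Both formal charges are absent from the product side. The drawing gives C8 the same configuration on both sides, with C9 in the position that C5 held.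

Each reaction energy is the difference between the separate, relaxed molecules of the two sides: what the product side has, less what the reactant side has; throughout this class one molecule becomes two; a single level serves throughout, B3LYP-D3(BJ)/def2-SVP in the gas phase, for geometries and harmonic frequencies too; each species counts as an ideal gas at 1 atm, 298.15 K. The correction of this step is -13.4 kcal/mol: its reaction energy is -19.9 kcal/mol in electronic energy and -33.3 kcal/mol in free energy. The entropy term alone comes to -11.3 kcal/mol: two molecules move and turn freely where one did, and what was vibration is now free motion; the rest of the correction, -2.1 kcal/mol, is zero-point energy and thermal enthalpy. Leaving the class aside and counting all 8,144 computed steps in which one molecule becomes two, none larger than 24 non-hydrogen atoms, the corrections have their median at -15.1 kcal/mol; -17.1 kcal/mol to -13.3 kcal/mol holds four in five; so a step of no known class is estimated by its electronic reaction energy less 15.1 kcal/mol, with 2.0 kcal/mol as the margin. That margin comes from the steps counted, most of which lose a small molecule, and does not hold for every class: many steps that split a molecule take off about 18 kcal/mol. Within the class, over 110 counted steps, the correction has its median at -12.7 kcal/mol; -13.3 kcal/mol to -12.1 kcal/mol holds four of five; this step's own correction lies under that range. The finer rule puts the reaction energy in free energy of a further step of the class at its electronic reaction energy less 12.7 kcal/mol, margin 0.6 kcal/mol (how far that range reaches from its median); the margins told here describe the correction's spread, not the reaction energy's accuracy. Here the rule by the count of molecules yields -35.0 kcal/mol and the calculation -33.3 kcal/mol: a gap of 1.7 kcal/mol, inside that rule's margin of 2.0 kcal/mol. The class's rule yields -19.9 kcal/mol less 12.7 kcal/mol, that is -32.6 kcal/mol, and leaves 0.7 kcal/mol to the computed -33.3 kcal/mol: outside the class's margin of 0.6 kcal/mol; here the class's rule comes nearer. This step's electronic reaction energy is better taken from ωB97M-V/def2-TZVP, which on the same geometries gives -31.9 kcal/mol.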